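`COc1cccc([C:7](C[S@@+]([O-])c2nnc(C)s2)=[O:5])c1.[IrH+:6]<-1<-2<-3<-45(<-[cH]6[cH]4[cH-]1[cH]3[cH]62)<-[NH2:1]CC[N:3]5S(=O)(C)=O`

You asked how this ketone takes up hydrogen. Its carbonyl carbon C7 carries O5, an aryl ring with a methoxy group, and a methylene joined to a sulfinyl sulfur on a methylated thiadiazole ring, and none of these atoms has a bond to Ir6. Here is the step: `COc1cccc([C:7](C[S@@+]([O-])c2nnc(C)s2)=[O:5])c1.[IrH+:6]<-1<-2<-3<-45(<-[cH]6[cH]4[cH-]1[cH]3[cH]62)<-[NH2:1]CC[N:3]5S(=O)(C)=O>>COc1cccc([C@H:7](C[S@@+]([O-])c2nnc(C)s2)[OH:5])c1.[Ir+:6]1<-2<-3<-4<-5(<-[cH]6[cH]2[cH-]3[cH]5[cH]46)[N:3](S(=O)(C)=O)CC[NH:1]1`

The two molecules form one complex at the start and at the end. A neural network potential named OrbMol v2 yielded structures and energies. The ligands on Ir6 at the start include cyclopentadienyl and a mesylated ethylenediamine, with H6 on Ir6 and H1 on N1. The charges drawn on the metal and on its ring cancel, and the complex is neutral. The step is the reduction of a carbonyl group by an iridium hydride and the amine bound beside it. As drawn, C7-H6 and O5-H1 form while Ir6-H6 and N1-H1 break.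

The forecaster saw the structures, the type of step, the method and a remark on the start, but no number. The forecaster read the plain ring ligand and the mesyl group as drains on density at iridium (mistakenly for the ring, as cyclopentadienyl is a donor), which in its view left H6 only a moderate donor but made H1 acidic and ready for a good hydrogen bond to O5. It took C7 for a strongly electrophilic centre, pulled on by the sulfinyl group and its thiadiazole ring, and judged that this cut the barrier and moved the saddle point early. The hydrogen-bonded start was a stabilised reference, yet in the gas phase it saw no charge-separation penalty beyond a polarised transfer, with the hydride ahead and the proton following. It also credited a favourable contact between the aryl ring and the ring ligand. For the energy of the step, it counted the new bonds against the lost ones, added pi donation from the sulfonamido nitrogen to the unsaturated metal, and settled on mild exothermicity. At the saddle point it pictured the metal-hydrogen bond stretched a little and the carbon-hydrogen bond still long.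

In the arrangement computed, the aromatic ring on C7 faces the ring ligand of Ir6. Ir6-H6 is 1.60 Å at the outset and 1.98 Å at the top. At the outset N1-H1 is 1.02 Å, at the top 1.12 Å. The hydride still bridges metal and carbon at the saddle point, nearer to carbon, while the proton is on the move. C7-H6 is 1.22 Å at the top and 1.10 Å at the finish. O5-H1 is 0.99 Å at the finish. The saddle-point length of O5-H1 is left out, as the method fixes it less well. The angle N1-H1-O5 is 166° at the top. At the top O5-C7 is 1.32 Å; it is 1.22 Å at the outset and 1.40 Å at the finish. Ir6-N1 is 2.09 Å at the top, against 2.14 Å at the outset and 1.98 Å at the finish. At the outset Ir6-N3 is 2.09 Å, at the top 2.04 Å, at the finish 1.99 Å.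

OrbMol v2 was fitted to ωB97M-V/def2-TZVPD; a small network taught at this level on like steps corrected the electronic energies. Zero-point energy is not part of the electronic energies, while a hydrogen moves in this step. Gas-phase electronic energy is meant, counted from the starting minimum. The path passes over a saddle point 20.4 kcal/mol above the start. The barrier counts from a single conformer and arrangement of the partners, and a lower one is not ruled out. The end lies 3.3 kcal/mol above the start. The profile also holds a barrier of 17.1 kcal/mol for the way back. Only this step of the cycle was calculated.

Now set the forecast beside all this. On the barrier the forecaster offered 9.0 kcal/mol, which is 11.4 kcal/mol too low, and on end minus start the forecaster gave -4.0 kcal/mol, which is 7.3 kcal/mol too low. The forecast of 1.60 Å for C7-H6 at the saddle point ended up 0.38 Å too long; the forecast of 1.70 Å for Ir6-H6 at the saddle point proved 0.28 Å too short.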